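`COC(=O)C[N:3]=[N+:7]=[N-:2].Fc1cc(F)cc([C:4]#[N:9])c1`

The question is what exchanging the group on C4, 3,5-difluorophenyl for 1,3-dioxolan-2-yl, does to the barrier and to the transition state when an azide adds across a nitrile.

In `COC(=O)C[N:3]=[N+:7]=[N-:2].Fc1cc(F)cc([C:4]#[N:9])c1>>COC(=O)C[n:3]1[n:7][n:2][n:9][c:4]1-c1cc(F)cc(F)c1` and in `COC(=O)C[N:3]=[N+:7]=[N-:2].C1COC([C:4]#[N:9])O1>>COC(=O)C[n:3]1[n:7][n:2][n:9][c:4]1C1OCCO1`, the bonds N3-C4 and N2-N9 have to form, and as drawn nothing breaks outright. C4-N9 is drawn as a triple bond in the nitrile and as a ring bond in the product, and the chain N3-N7-N2 ends up inside that ring. The product of each reaction holds a five-membered ring of four nitrogens and one carbon. N3 carries the same methylene end with its ester group in both reactions.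

The one change stands on C4, an atom that gains a bond. C4 carries either an aryl ring with fluorines on its two meta carbons, or the ring carbon lying between the two oxygens of a dioxolane. N9, bonded to C4, is the atom that gains the other new bond, N2-N9.

How high is the barrier in each member? Does the change at C4 show in N3-C4, the bond on the substituted atom, or in N2-N9, one atom away? Where does each reaction end?

The barriers need a convention: unless something else is named, an energy here is an electronic energy at ωB97M-V/def2-TZVP on geometries from B3LYP-D3(BJ)/def2-SVP in the gas phase and a barrier is counted from the separated molecules. With the group on C4 exchanged, from the 3,5-difluorophenyl member to the 1,3-dioxolan-2-yl member the barrier in electronic energy above the separated molecules at ωB97M-V/def2-TZVP//B3LYP-D3(BJ)/def2-SVP in the gas phase goes down by 4.8 kcal/mol, from 23.8 kcal/mol to 19.0 kcal/mol.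

Now the transition states. In the 3,5-difluorophenyl member the reacting atoms form a ring of five atoms there. How long are N3-C4 and N2-N9 at the saddle point of each member? The optimised structures have 1.91 Å for N3-C4 and 2.12 Å for N2-N9 at the transition state of the 3,5-difluorophenyl member, against 1.91 Å for N3-C4 and 2.15 Å for N2-N9 at the transition state of the 1,3-dioxolan-2-yl member.

How far have the bonds come, and how evenly? As the measure of that progress, the bond orders are of Wiberg's kind, in the IAO basis, at B3LYP-D3(BJ)/def2-SVP. The two members are about the same in the N3-C4 distance, the mean share of their change in bond order that the two forming bonds have made and the synchronicity, all at the transition state. As for the place on the path, the transition state is early in both members.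

Where the step ends is the next question, with each reaction running on to the ring drawn above. The reaction energy in electronic energy between the separate, relaxed molecules of the two sides at ωB97M-V/def2-TZVP//B3LYP-D3(BJ)/def2-SVP in the gas phase for the 1,3-dioxolan-2-yl member, -39.4 kcal/mol, is lower than that for the 3,5-difluorophenyl member, -34.5 kcal/mol.

How far does the barrier comparison hang on the method? The method that supplied the geometries offers a second pair of barriers. The barrier in electronic energy above the separated molecules at B3LYP-D3(BJ)/def2-SVP in the gas phase for the 1,3-dioxolan-2-yl member, 12.7 kcal/mol, is lower than that for the 3,5-difluorophenyl member, 18.2 kcal/mol.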